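On the nitrone, `CC(=O)/[CH:3]=[N+:7](/C)[O-:5]`, an acetyl group and one hydrogen sit on C3, which is double-bonded to N7; N7 bears a methyl group and the formal positive charge, and its oxygen, O5, bears the formal negative charge. On the alkyne, `C[C:1]#[C:6]c1ncco1`, C1 carries a methyl group and C6 carries an oxazole ring, attached through the ring carbon that stands between the ring nitrogen and the ring oxygen. The two partners give `CC(=O)[C@H:3]1[N:7](C)[O:5][C:6](c2ncco2)=[C:1]1C`. The step drawn here, read from left to right, is a 1,3-dipolar cycloaddition of a nitrone to an alkyne. Two bonds form. C3, the carbon with the acetyl group, joins C1, the alkyne carbon with the methyl group, in the new bond C3-C1. O5 joins C6, the alkyne carbon with the oxazole ring, in the new bond O5-C6. C3-N7 drops to a single bond, and the formal charges on N7 and O5 are gone from the drawing. The triple bond C1-C6 drops to a double bond. At the saddle point the reacting atoms form a ring of five atoms, and the acetyl group is s-trans: its carbonyl oxygen lies on the side of its bond to C3 away from the double bond C3-N7. New in the product is a five-membered ring with nitrogen and oxygen as neighbours and one carbon-carbon double bond; C3 is now a stereocentre, bearing its hydrogen and acetyl group. Geometries from B3LYP-D3(BJ)/def2-SVP; on them electronic energies in the gas phase, barriers from the complex of the two partners. +0.2 kcal/mol: by so much this step's barrier moves from B3LYP-D3(BJ)/def2-SVP, 21.4 kcal/mol, to ωB97M-V/def2-TZVP, 21.6 kcal/mol. That move has a median of +1.8 kcal/mol in its class (55 steps computed alike) and runs from +0.7 kcal/mol to +3.2 kcal/mol in eight of ten: this step lies under the lower end of that span. For a next step computed alike expect the barrier at ωB97M-V/def2-TZVP within 1.4 kcal/mol of its barrier at B3LYP-D3(BJ)/def2-SVP plus the class's median: eight of ten or more of the counted steps lay inside. With no median added, this step's two barriers, 21.4 kcal/mol and 21.6 kcal/mol, are 0.2 kcal/mol apart; the sum with the median is 23.2 kcal/mol, 1.6 kcal/mol the distance left: outside the allowance; here the barrier at B3LYP-D3(BJ)/def2-SVP taken as it is lies nearer than the sum. The 55 steps counted do not include this step.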